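The question is how high the barrier of this step stands, and how the quoted number shifts with the starting point of the count, the level of theory and the solvent model.

In `C[c:4]1[n:2][n:10][cH:3][n:1][n:6]1.CS[CH:7]=[CH2:5]>>CS[C@H:7]1[C@@H:3]2[N:10]=[N:2][C@@:4](C)([N:6]=[N:1]2)[CH2:5]1`, ring carbon C4 carries a methyl group and ring carbon C3 a hydrogen, and each of the two is flanked by two ring nitrogens. On the alkene, C7 carries the methylthio group and C5 is a methylene end. Two bonds form, C4-C5 and C3-C7; C5-C7 drops to a single bond, and N6-N1 and N2-N10 each rise to a double bond. The step drawn here, read from left to right, is a Diels-Alder reaction of an azine with an alkene.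

The forecaster pictured the low-lying empty orbital of the ring meeting the raised filled orbital of the alkene. It reasoned that the methyl group should make C4 the less electrophilic ring carbon. The forecaster expected the nucleophilic end C5 to pair with that carbon. It concluded that this mismatch should push the barrier up. The forecaster also expected the two new carbon-carbon sigma bonds to make the step markedly downhill, tempered by the lost conjugation.

Now the barrier itself. What follows is electronic energy at ωB97M-V/def2-TZVP on geometries from B3LYP-D3(BJ)/def2-SVP in the gas phase wherever nothing else is named, with each barrier counted from the separated molecules. The calculation gives a barrier in electronic energy above the separated molecules at ωB97M-V/def2-TZVP//B3LYP-D3(BJ)/def2-SVP in the gas phase that comes to 15.2 kcal/mol. The blind forecast of 18.0 kcal/mol for the barrier in electronic energy above the separated molecules at ωB97M-V/def2-TZVP//B3LYP-D3(BJ)/def2-SVP in the gas phase was 2.8 kcal/mol too high.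

The complex of the two partners offers a second starting point, and from it the same saddle point has a barrier in electronic energy above the complex of the two partners at ωB97M-V/def2-TZVP//B3LYP-D3(BJ)/def2-SVP in the gas phase that comes to 21.0 kcal/mol.

Next comes the level of theory, on unchanged geometries. The barrier in electronic energy above the separated molecules in the gas phase, always with the saddle point and the minima on both sides as optimised at B3LYP-D3(BJ)/def2-SVP, comes to 10.3 kcal/mol at B3LYP-D3(BJ)/def2-SVP, 9.5 kcal/mol at B3LYP-D3(BJ)/6-31G(d), 11.8 kcal/mol at M06-2X/6-311+G(d,p), 10.0 kcal/mol at PBE0-D3(BJ)/def2-TZVP and 15.2 kcal/mol at ωB97M-V/def2-TZVP. Each of the other levels can also be set against the level of the geometry. With the reference in place, in electronic energy in the gas phase, the change from B3LYP-D3(BJ)/def2-SVP to B3LYP-D3(BJ)/6-31G(d)//B3LYP-D3(BJ)/def2-SVP moves the barrier, counted from the separated molecules, by 0.8 kcal/mol, which counts as about the same. The next comparison is this: in electronic energy in the gas phase, the change from B3LYP-D3(BJ)/def2-SVP to M06-2X/6-311+G(d,p)//B3LYP-D3(BJ)/def2-SVP raises the barrier, counted from the separated molecules, by 1.5 kcal/mol. For the remaining functional, in electronic energy in the gas phase, the change from B3LYP-D3(BJ)/def2-SVP to PBE0-D3(BJ)/def2-TZVP//B3LYP-D3(BJ)/def2-SVP moves the barrier, counted from the separated molecules, by 0.3 kcal/mol, which counts as about the same.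

Continuum solvent models come last, two for each of two solvents. Going from the gas phase to a conductor-like polarizable continuum model of acetonitrile at B3LYP-D3(BJ)/def2-SVP, in electronic energy, moves the barrier, counted from the separated molecules, by 0.5 kcal/mol, which counts as about the same, and going from the gas phase to the SMD (solvation model based on density) continuum model of acetonitrile at B3LYP-D3(BJ)/def2-SVP, in electronic energy, moves the barrier, counted from the separated molecules, by 0.8 kcal/mol, which counts as about the same. Going from the gas phase to a conductor-like polarizable continuum model of toluene at B3LYP-D3(BJ)/def2-SVP, in electronic energy, moves the barrier, counted from the separated molecules, by 0.1 kcal/mol, which counts as about the same, and going from the gas phase to the SMD (solvation model based on density) continuum model of toluene at B3LYP-D3(BJ)/def2-SVP, in electronic energy, raises the barrier, counted from the separated molecules, by 2.2 kcal/mol.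

The step leads to the bicyclic product `CS[C@@H]1C[C@]2(C)N=N[C@H]1N=N2`, which keeps both nitrogen-nitrogen units in its bridges. The step has a reaction energy of -23.1 kcal/mol in electronic energy between the separate, relaxed molecules of the two sides at ωB97M-V/def2-TZVP//B3LYP-D3(BJ)/def2-SVP in the gas phase. The blind forecast of -28.0 kcal/mol for the reaction energy in electronic energy between the separate, relaxed molecules of the two sides at ωB97M-V/def2-TZVP//B3LYP-D3(BJ)/def2-SVP in the gas phase was 4.9 kcal/mol too low. The path has a reaction energy of -17.4 kcal/mol in electronic energy between the minima at the two ends of the path at ωB97M-V/def2-TZVP//B3LYP-D3(BJ)/def2-SVP in the gas phase. It also has a reaction energy of -12.0 kcal/mol in electronic energy between the minima at the two ends of the path at B3LYP-D3(BJ)/def2-SVP in the gas phase.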